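Note to self: groups at the reacting atoms, straight off the drawing: `[CH:6]#[N+:8][CH2-:9].CC(=O)O[CH:7]=[C:1](C)C>>CC(=O)O[C@@H:7]1[CH2:9][N:8]=[CH:6][C:1]1(C)C`. As drawn, from left to right, this step is a 1,3-dipolar cycloaddition of a nitrile ylide to an alkene. On the alkene, C7 carries the acetoxy group through its oxygen, plus one hydrogen, and C1 carries two methyl groups and no hydrogen. The ylide is a chain of three heavy atoms: C6, a carbon with one hydrogen, is triple-bonded to N8, which bears the formal positive charge, and N8 is bonded to C9, a methylene carbon with the formal negative charge. The product is one neutral molecule, a five-membered ring with one nitrogen in it. Two new bonds close that ring: C6-C1 forms, joining the hydrogen-bearing end of the ylide to the dimethyl carbon, and C9-C7 forms, joining the methylene end to the carbon with the acetoxy group. C1-C7 drops to a single bond. No atom leaves its partner. In the ring, N8 is doubly bonded to C6 and singly bonded to C9, and the formal charges are gone. C1 is bonded to four carbons: C6, C7 and the two methyl carbons. C7 is drawn as a stereocentre, with one configuration. The comparison is of electronic energies in the gas phase; a reaction energy is the difference between the separate, relaxed molecules of the two sides; the geometries come from B3LYP-D3(BJ)/def2-SVP and stay the same at both levels. This step's reaction energy reads -71.6 kcal/mol at M06-2X/def2-TZVP and -75.8 kcal/mol at ωB97M-V/def2-TZVP: the reaction energy shifts by -4.2 kcal/mol. Within the class, over 262 counted steps, the same change of level shifts the reaction energy by -3.8 kcal/mol in the median, by -4.3 kcal/mol to -3.4 kcal/mol in eight of ten; this step is among those counted and lies inside that span. With a further step of this class in hand, the class's rule gives its reaction energy at ωB97M-V/def2-TZVP as the one at M06-2X/def2-TZVP less 3.8 kcal/mol, allowing 0.5 kcal/mol (how far the span above reaches from its median); that margin is on the change of level alone. On this step: -71.6 kcal/mol less 3.8 kcal/mol gives -75.4 kcal/mol, against -75.8 kcal/mol at ωB97M-V/def2-TZVP; the difference, 0.4 kcal/mol, is inside the margin.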